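Both reactions start from the same nitrile oxide, `CC#[N+][O-]`, and both join it to a terminal alkyne in the same orientation. Drawn for the dimethoxyboryl member, the reaction is `C[C:5]#[N+:6][O-:7].COB(OC)[C:8]#[CH:2]>>COB(OC)[c:8]1[c:5](C)[n:6][o:7][cH:2]1`. Two bonds form, C5-C8 and O7-C2, and a five-membered ring closes through C8, C5, N6, O7 and C2. C5 carries the methyl group of the nitrile oxide, and C2 carries the hydrogen of the alkyne end. In the reactants as drawn, C5-N6 and C8-C2 are triple bonds; in the product both belong to the new ring, with N6 joined to O7 and O7 joined to C2.

One thing is changed: the group on C8. It is dimethoxyboryl in `[CH:2]#[C:8]B(OC)OC` and ethoxy in `[CH:2]#[C:8]OCC`, bound through boron in one alkyne and through oxygen in the other. The group sits directly on an atom of a forming bond. It stays there in the products, `COB(OC)[c:8]1[cH:2][o:7][n:6][c:5]1C` and `CCO[c:8]1[cH:2][o:7][n:6][c:5]1C`, with C8 as the ring neighbour of C5. The other new bond closes at C2, the alkyne carbon at the far end from the group.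

Three questions are open. How high is the barrier with each group? How do the two new bonds stand at each transition state, given that one of them grows at the carbon bearing the group and the other at its neighbour? Where does each reaction end?

Unless something else is named, barriers are counted from the separated molecules and given in electronic energy, in the gas phase, at ωB97M-V/def2-TZVP//B3LYP-D3(BJ)/def2-SVP. Across the pair, from the dimethoxyboryl member to the ethoxy member the barrier in electronic energy above the separated molecules at ωB97M-V/def2-TZVP//B3LYP-D3(BJ)/def2-SVP in the gas phase goes up by 4.0 kcal/mol, from 11.9 kcal/mol to 15.9 kcal/mol.

Now the transition states. In each member the reacting atoms form a ring of five atoms. Bond orders are Wiberg bond orders in the IAO basis, at B3LYP-D3(BJ)/def2-SVP. C5-C8 is the bond to examine at the substituted carbon, and O7-C2 is its partner at the alkyne end. How do the two compare within each member? O7-C2 and C5-C8 are about equally far along at the transition state of the dimethoxyboryl member, and C5-C8 and O7-C2 are about equally far along at the transition state of the ethoxy member. Between the members, the two members are about the same in the mean share of their change in bond order that the two forming bonds have made, the share of its change in bond order that C5-C8 has made and the share of its change in bond order that O7-C2 has made, all at the transition state.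

How evenly do the two new bonds change? The synchronicity at the transition state of the ethoxy member, 0.90, is smaller than that at the transition state of the dimethoxyboryl member, 0.99. And where on the path do these saddle points stand? The transition state is early in both members.

The end of the path comes next. The reaction energy in electronic energy between the separate, relaxed molecules of the two sides at ωB97M-V/def2-TZVP//B3LYP-D3(BJ)/def2-SVP in the gas phase for the ethoxy member, -87.0 kcal/mol, is lower than that for the dimethoxyboryl member, -80.8 kcal/mol.

Finally, for the method that supplied the geometries, the barrier in electronic energy above the separated molecules at B3LYP-D3(BJ)/def2-SVP in the gas phase for the ethoxy member, 11.5 kcal/mol, is higher than that for the dimethoxyboryl member, 8.3 kcal/mol.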